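Which bonds have to be made and broken, and between which labelled atoms, in `C[C:8](=O)[N:1](C)/[C:2](C)=[N:4]/c1ccc(C#N)cc1>>C[C:8](=O)[N:4](c1ccc(C#N)cc1)/[C:2](C)=[N:1]/C`?

As drawn, from left to right, this step is a 1,3-shift of an acyl group between the two nitrogens of an amidine.

C8-N4 is the bond to make and C8-N1 the bond to break. In the same step, N1-C2 rises to a double bond and C2-N4 drops to a single bond. All four bonds lie among the atoms C8, N1, C2 and N4.

What does the central carbon carry in the reactant? C2 bears a methyl group and both nitrogens: N4 through a double bond and N1 through a single bond.

What does each nitrogen carry? N1 has three single bonds, to a methyl group, to C2 and to C8. N4 has its double bond to C2 and a single bond to a benzene ring, and that ring has a cyano group para to N4.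

What is the group that changes nitrogens? It is an acetyl group. Its carbonyl carbon, C8, carries a doubly bonded oxygen and a methyl group, and both stay on C8 from one side of the reaction to the other. The benzene ring and its cyano group also stay as drawn.

What is new in the product? The new C8-N4 bond places the acetyl group on N4, which now bears C8, C2 and the benzene ring through three single bonds. N1 now bears its methyl group and a double bond to C2.

Barriers from the reactant at its lowest located minimum, in electronic energy, in the gas phase, on geometries optimised at B3LYP-D3(BJ)/def2-SVP.

This step's barrier is 30.4 kcal/mol at B3LYP-D3(BJ)/def2-SVP and 32.0 kcal/mol at ωB97M-V/def2-TZVP: it moves by +1.6 kcal/mol.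

In its class, 49 steps computed alike, the same change comes to +1.4 kcal/mol in the median and to between +0.8 kcal/mol and +2.0 kcal/mol in eight of ten: this step lies inside that span.

A next step of this class computed alike: its barrier at B3LYP-D3(BJ)/def2-SVP plus the class's median, give or take 0.6 kcal/mol, is what to expect at ωB97M-V/def2-TZVP: it held in eight of ten or more of these steps.

For this step the sum is 31.8 kcal/mol and the barrier at ωB97M-V/def2-TZVP 32.0 kcal/mol: 0.2 kcal/mol apart, within the allowance; taken as it is, the barrier at B3LYP-D3(BJ)/def2-SVP misses that at ωB97M-V/def2-TZVP by 1.6 kcal/mol; this step is itself among the 49 steps counted.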